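`CCC[C:3]([O:5][CH2:4][C:2]#[CH:8])=[CH2:6]`

The ring of atoms in which the bonds change holds six members at the saddle point of this step, C3, O5, C4, C2, C8 and C6, read around it, and the step as drawn is `CCC[C:3]([O:5][CH2:4][C:2]#[CH:8])=[CH2:6]>>CCC[C:3](=[O:5])[CH2:6][CH:8]=[C:2]=[CH2:4]`. As drawn, from left to right, this step is a propargyl Claisen-type [3,3]-sigmatropic rearrangement to an allene.

The reactant is an enol ether and a propargyl ether in one molecule, with O5 as the shared oxygen. On one side of O5 stands C3, a carbon with a double bond to the terminal methylene C6 and with a propyl group as its third substituent. On the other side of O5 stands the methylene C4, which is joined to C2, and C2 carries a triple bond to the terminal alkyne carbon C8.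

Reading the two structures against each other gives the bond changes. C6 and C8 are separated in the reactant by four atoms along the drawn chain, C3, O5, C4 and C2, and C6-C8 forms in this step as the one new carbon-carbon bond. O5-C4 breaks, and it is the one bond lost. Four further bonds change their order. C3-O5 rises to a double bond, and C6-C3 drops to a single bond. C4-C2 rises to a double bond, and C2-C8, a triple bond in the reactant, is a double bond in the product.

The product is a ketone with an allene on the same carbon skeleton. C3 is now the carbonyl carbon, with O5 as its oxygen, and it still carries the propyl group. C6 has become a methylene between C3 and C8. The allene runs from C8 through C2 to C4, with C2 as its central carbon and C4 as a terminal methylene.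

At the reacting atoms, the propyl group on C3 is the sole substituent other than hydrogen. C6 and C4 each bear two hydrogens, C8 bears one, and C2 bears none. O5 carries no hydrogen either.

How far a bond has come means the share that it has made of its change in Wiberg bond order between the path's two ends; energies are electronic, at B3LYP-D3(BJ)/def2-SVP, in the gas phase, counted from the minimum at the reactant end of the path. The barrier comes to 23.8 kcal/mol, the reaction energy to -29.1 kcal/mol. At the saddle point C6-C8 measures 2.11 Å (bond order 0.39) and O5-C4 measures 1.70 Å (bond order 0.60). There the two forming and breaking bonds have come 38% of their way on the mean; in its class, 150 steps computed alike, the median is 39% and eight of ten lie between 32% and 40%: this step lies inside that span. Up to a reaction energy of -23.1 kcal/mol, their median, these steps make up the more downhill half, with saddle points at a median of 37%; the other half at 40%: in this class the bonds have come less far at the saddle points of the more downhill steps; this step is of the more downhill half. Three classes, computed alike and ordered by their median reaction energies, each with that median and, behind it, the median of how far the bonds have come at its saddle points: a retro-Diels-Alder loss of carbon dioxide from the bicyclic adduct of a 2-pyrone and an alkyne, 247 steps: -53.1 kcal/mol, 39%; this step's class, 150 steps: -23.1 kcal/mol, 39%; a 1,2-shift of silicon from carbon to oxygen in an acylsilane, 48 steps: +32.2 kcal/mol, 56%. Eight of ten or more of the steps of this step's class keep within 7 points of its median; allow for as much on a next step of the class; less far the more downhill that next step is.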